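Notes to self on a pair of six-membered ring closures. The diene is the same both times, `C/[CH:2]=[CH:5]/[CH:8]=[CH:1]/Cl`: chlorine sits on C1, a methyl group on C2, and C8 and C5 lie between them. The partner is an aldehyde, `FC(F)(F)[CH:4]=[O:3]` in one member and `C[CH:4]=[O:3]` in the other. The only thing changed is the group on C4, the carbonyl carbon. That atom takes a new bond itself, and it is the direct neighbour of O3, which takes the other. Written out for the trifluoromethyl member: `C/[CH:2]=[CH:5]/[CH:8]=[CH:1]/Cl.FC(F)(F)[CH:4]=[O:3]>>C[C@@H:2]1[CH:5]=[CH:8][C@H:1](Cl)[C@@H:4](C(F)(F)F)[O:3]1`. Two bonds form, C1-C4 and C2-O3. In the structures as drawn, C8-C5 rises to a double bond. C1-C8 drops to a single bond, C5-C2 drops to a single bond, and C4-O3 drops to a single bond. The ring of reacting atoms has six members, and both paths are exo.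

What would one say from the structures alone? The forecaster reasoned that the shared diene should contribute the same background to both members, so that any difference would have to come from the group on C4. The forecaster thought that a methyl group there would leave the carbonyl a reluctant partner. It reasoned that three fluorines would pull electron density away from C4, and that the empty carbonyl orbital should then lie closer to the filled orbital of the diene. The trifluoromethyl member was therefore expected to have the lower barrier.

Convention before any energy: unless something else is named, an energy here is an electronic energy at ωB97M-V/def2-TZVP on geometries from B3LYP-D3(BJ)/def2-SVP in the gas phase, and a barrier is counted from the separated molecules. On which member comes out where: the blind forecast that the trifluoromethyl member would have the lower barrier holds: the barrier in electronic energy above the separated molecules at ωB97M-V/def2-TZVP//B3LYP-D3(BJ)/def2-SVP in the gas phase for the trifluoromethyl member, 17.5 kcal/mol, is lower than that for the methyl member, 24.8 kcal/mol. The barrier in electronic energy above the separated molecules at ωB97M-V/def2-TZVP//B3LYP-D3(BJ)/def2-SVP in the gas phase of the trifluoromethyl member lies 7.3 kcal/mol below that of the methyl member. The blind forecast of 8.0 kcal/mol for the gap by which the trifluoromethyl member would lie below the other, both barriers taken in electronic energy above the separated molecules at ωB97M-V/def2-TZVP//B3LYP-D3(BJ)/def2-SVP in the gas phase, came out 0.7 kcal/mol too large, which counts as a hit.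

Now the two transition states side by side. For the vocabulary, bond orders are Wiberg bond orders in the IAO basis, at B3LYP-D3(BJ)/def2-SVP. Going through C1-C4, then C2-O3, the calculation finds that the two members are about the same in the mean share of their change in bond order that the two forming bonds have made, the share of its change in bond order that C1-C4 has made, the share of its change in bond order that C2-O3 has made and the synchronicity, all at the transition state.

Where the step ends: the reaction energy in electronic energy between the separate, relaxed molecules of the two sides at ωB97M-V/def2-TZVP//B3LYP-D3(BJ)/def2-SVP in the gas phase for the trifluoromethyl member, -34.4 kcal/mol, is lower than that for the methyl member, -27.9 kcal/mol.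

Finally a look at the energies that come with the geometries themselves, where the barrier in electronic energy above the separated molecules at B3LYP-D3(BJ)/def2-SVP in the gas phase for the methyl member, 19.4 kcal/mol, is higher than that for the trifluoromethyl member, 10.9 kcal/mol.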